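Student: How would somebody who sees only the structures size up this elimination, and how high does the barrier come out?

The forecaster thought at once of a ring. The ester `CCOC(C)=O` falls apart into `C=C` and `CC(=O)O`, and with labels the step reads `C[C:9]([O:1][CH2:7][CH3:8])=[O:6]>>[CH2:8]=[CH2:7].C[C:9](=[O:1])[OH:6]`. As drawn, H8 leaves C8 and goes to the carbonyl oxygen O6, while C7 parts from the ester oxygen O1. The forecaster pictured the six atoms O6, C9, O1, C7, C8 and H8 closing a ring, and it reasoned that all the changes would then take place in one step with no charged intermediate.

For the barrier, the forecaster reasoned that handing H8 to a basic carbonyl oxygen should keep the cost under that of a plain homolysis. The forecaster judged the methyl group on C9 to be a spectator. It reasoned that an ethyl group would offer no help to the new double bond or to any positive charge on C7, so the barrier was expected in the usual range of an unactivated ester. For the geometry, the forecaster expected C7-O1 to be stretched yet still partly bonded, and it expected H8 to be roughly midway in its transfer. The forecaster argued that the two heavy-atom and hydrogen changes would be balanced against each other, so it guessed a central transition state.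

Now to the optimised saddle point, starting with its shape. The reacting atoms do form a ring of six atoms, and the structure has an angle H8-C8-C7-O1 of 1° at the transition state. The bond from carbon to the moving hydrogen starts with an H8-C8 distance of 1.10 Å at the reactant end of the path and reaches an H8-C8 distance of 1.35 Å at the transition state. The forecast of 1.35 Å for H8-C8 came out exactly right, which counts as a hit. On the other side of the hydrogen stands an H8-O6 distance of 1.28 Å. The bond from carbon to the ester oxygen begins with a C7-O1 distance of 1.44 Å at the reactant end of the path, and the saddle point shows a C7-O1 distance of 1.97 Å at the transition state. On this length, the forecast of 2.00 Å for C7-O1 came out 0.03 Å too long, which counts as a hit.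

How far have the bonds come? A word on definitions: bond orders are Wiberg bond orders in the IAO basis and charges are IAO charges, at B3LYP-D3(BJ)/def2-SVP. By that count, H8-C8 has made 55% of its change in bond order at the transition state, and C7-O1 has made 58% of its change in bond order. For the new bond to oxygen, H8-O6 has made 49% of its change in bond order. On average the three forming and breaking bonds stand at 54% of their change in bond order. As for the place of the saddle point along the way, the blind forecast that the transition state would be central holds: the transition state is central.

That leaves the height you asked about. The convention comes before any energy: the level is B3LYP-D3(BJ)/def2-TZVP//B3LYP-D3(BJ)/def2-SVP in the gas phase and the energies are given in electronic energy, unless something else is named; a barrier is counted from the reactant at its lowest located minimum. Splitting the ester into its two products costs a reaction energy of 18.1 kcal/mol in electronic energy between the separate, relaxed molecules of the two sides at B3LYP-D3(BJ)/def2-TZVP//B3LYP-D3(BJ)/def2-SVP in the gas phase. Another functional on the same geometry yields a barrier of 55.0 kcal/mol in electronic energy above the reactant at its lowest located minimum at M06-2X/def2-TZVP//B3LYP-D3(BJ)/def2-SVP in the gas phase. The climb to the ring-shaped saddle point is found as a barrier of 48.1 kcal/mol in electronic energy above the reactant at its lowest located minimum at B3LYP-D3(BJ)/def2-TZVP//B3LYP-D3(BJ)/def2-SVP in the gas phase. The blind forecast of 50.0 kcal/mol for the barrier in electronic energy above the reactant at its lowest located minimum at B3LYP-D3(BJ)/def2-TZVP//B3LYP-D3(BJ)/def2-SVP in the gas phase came out 1.9 kcal/mol too high, which counts as a hit.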